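How high is the barrier of this step, and what does its transition state look like?

Let us begin with what the forecaster could see: the structures, the bonds that change, the level, the medium and the question. It could see no number of the calculation. Here is the step, read from left to right: `COC(=O)[C:5]1=[C:2](c2cccc(Cl)c2)[CH2:7][C:3](=O)[O:1][CH2:6]1>>COC(=O)[C:5]([C:2](c1cccc(Cl)c1)=[CH2:7])=[CH2:6].O=[C:3]=[O:1]`

The step drawn here, read from left to right, is a retro-hetero-Diels-Alder loss of carbon dioxide from a 3,6-dihydro-2-pyranone to a diene.

Read the left side slowly. It holds a six-membered ring. Going around it, we meet O1, C3, C7, C2, C5 and C6. C3 is the carbonyl carbon, bonded to O1 and C7. C2 and C5 carry the double bond of the ring. C2 bears the chloroaryl group, and C5 bears the methyl ester group. C6 and C7 are the two methylene carbons of the ring. On the right side, C6 and C7 have become the methylene ends of the diene, and C3 and O1 have left in carbon dioxide. So C7-C3 and C6-O1 break. C7-C2 and C5-C6 each rise to a double bond, C2-C5 drops to a single bond, and O1-C3 rises to a double bond.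

From these structures alone, the forecaster reasoned that C6-O1 and C7-C3 would break in one cyclic transition state. It thought that the step would be thermally demanding because no strongly stabilized fragment would form, but that premise is mistaken, since carbon dioxide is such a fragment. The forecaster guessed a value for the barrier on that ground. The forecaster argued that the two breaking bonds should stretch unequally. Loosening C6-O1 would place positive character on the array of C6, C5 and C2, and it would place negative character on O1. The chloroaryl group on C2 should stabilize that positive end by conjugation. Breaking C7-C3 instead would put the opposite polarity on a carbon next to the carbonyl, and the forecaster judged that less favourable. The forecaster concluded that C6-O1 should be the longer of the two at the transition state, and it guessed a length for each. Both bonds should be stretched yet still partly intact, and the diene should be only partly formed. The forecaster concluded that the transition state would sit midway along the path.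

Now we can turn to the calculation, beginning with the climb. For the energies, unless something else is named, an energy here is an electronic energy at B3LYP-D3(BJ)/def2-TZVP on geometries from B3LYP-D3(BJ)/def2-SVP in the gas phase, and a barrier is counted from the reactant at its lowest located minimum. The calculation gives a 36.9 kcal/mol barrier in electronic energy above the reactant at its lowest located minimum at B3LYP-D3(BJ)/def2-TZVP//B3LYP-D3(BJ)/def2-SVP in the gas phase. The blind forecast of 37.0 kcal/mol for the barrier in electronic energy above the reactant at its lowest located minimum at B3LYP-D3(BJ)/def2-TZVP//B3LYP-D3(BJ)/def2-SVP in the gas phase was 0.1 kcal/mol too high, which counts as a hit. For the whole step, the energy balance is a reaction energy in electronic energy between the separate, relaxed molecules of the two sides at B3LYP-D3(BJ)/def2-TZVP//B3LYP-D3(BJ)/def2-SVP in the gas phase that comes to -2.6 kcal/mol.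

Next, look at the two breaking bonds in turn, taking the carbon-carbon bond to begin with. In the calculation we find C7-C3 measuring 1.52 Å at the reactant end of the path and C7-C3 measuring 1.76 Å at the transition state. The forecast of 2.02 Å for C7-C3 was 0.26 Å too long.

Now the carbon-oxygen bond. The optimised structures show C6-O1 measuring 1.43 Å at the reactant end of the path and C6-O1 measuring 2.21 Å at the transition state. The forecast of 2.20 Å for C6-O1 was 0.01 Å too short, which counts as a hit.

What motion carries the molecule across the top? The saddle point has a single imaginary frequency of 492i cm-1. C7-C3 makes up 60% of the stretching of the two breaking bonds in the imaginary mode, and C6-O1 makes up 40% of the stretching of the two breaking bonds in the imaginary mode. The path has a single stage.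

Lengths tell only part of the story, and bond orders let us follow all six bonds. For these, bond orders are Wiberg bond orders in the IAO basis and charges are IAO charges, at B3LYP-D3(BJ)/def2-SVP. The two breaking bonds appear as C7-C3 with a bond order of 0.61 at the transition state and C6-O1 with a bond order of 0.26. Across the carbon skeleton, the same structure has C7-C2 with a bond order of 1.28, C2-C5 with a bond order of 1.28 and C5-C6 with a bond order of 1.50. The departing carbon dioxide unit has O1-C3 with a bond order of 1.52.

Finally, how far has each breaking bond come? Counting from the reactant, C7-C3 has made 36% of its change in bond order, and C6-O1 has made 72% of its change in bond order. Along the path C7-C3 lags behind C6-O1. The two breaking bonds have made 54% of their change in bond order on average at the transition state. On the position of the saddle point along the path, the blind forecast that the transition state would be central holds: the transition state is central. With the geometries unchanged, a better level, ωB97M-V/def2-TZVP, gives this step a barrier of 45.2 kcal/mol and a reaction energy of +1.9 kcal/mol.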